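`C=C/C=C/[c:7]1o[cH:8][cH:3][cH:5]1.NC(=O)[CH:4]=[CH2:6]`

The ring of atoms in which the bonds change at the saddle point has six members, C7, C5, C3, C8, C6 and C4, in the reaction `C=C/C=C/[c:7]1o[cH:8][cH:3][cH:5]1.NC(=O)[CH:4]=[CH2:6]>>C=C/C=C/[C@:7]12O[C@H:8]([CH:3]=[CH:5]1)[CH2:6][C@@H:4]2C(N)=O`.

As drawn, from left to right, this step is a Diels-Alder reaction.

In the five-membered ring of `C=C/C=C/[c:7]1[cH:5][cH:3][cH:8]o1`, C7 and C8 lie on either side of the oxygen atom, C5 and C3 complete the ring, and C7 carries the butadienyl chain. In `[CH2:6]=[CH:4]C(N)=O`, C4 bears the carbamoyl group and C6 is the methylene end. C7-C4 and C8-C6 are the two bonds that form. C7-C5, C3-C8 and C4-C6 each drop to a single bond, and C5-C3 rises to a double bond. The transition state is endo, with the amide carbonyl group s-cis to the reacting C4-C6 double bond. This saddle point and the minima on both sides were optimised at B3LYP-D3(BJ)/def2-SVP in the gas phase, and each other level is a single point on those structures. What barrier does each level assign to this saddle point? What reaction energy does each give? How large is each shift against the level of the geometry?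

Throughout, energies are given in electronic energy at B3LYP-D3(BJ)/def2-SVP in the gas phase and a barrier is counted from the separated molecules, unless something else is named.

The barrier comes first. The calculation gives a 13.1 kcal/mol barrier at B3LYP-D3(BJ)/def2-SVP in the gas phase, in electronic energy, above the separated molecules. Next stands a 22.9 kcal/mol barrier at B3LYP/6-31G(d)//B3LYP-D3(BJ)/def2-SVP in the gas phase, in electronic energy, above the separated molecules. The third number is a 16.9 kcal/mol barrier at ωB97X-D/6-311+G(d,p)//B3LYP-D3(BJ)/def2-SVP in the gas phase, in electronic energy, above the separated molecules.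

The product side comes next. In `C=C/C=C/[C@:7]12[CH:5]=[CH:3][C@H:8]([CH2:6][C@@H:4]1C(N)=O)O2`, the oxygen atom bridges C7 and C8, the double bond lies between C5 and C3, and the butadienyl chain stays on C7. For the step as a whole, the starting number is a reaction energy of -4.5 kcal/mol at B3LYP-D3(BJ)/def2-SVP in the gas phase, in electronic energy, between the separate, relaxed molecules of the two sides. The first single-point level yields a reaction energy of 3.9 kcal/mol at B3LYP/6-31G(d)//B3LYP-D3(BJ)/def2-SVP in the gas phase, in electronic energy, between the separate, relaxed molecules of the two sides. The other yields a reaction energy of -10.5 kcal/mol at ωB97X-D/6-311+G(d,p)//B3LYP-D3(BJ)/def2-SVP in the gas phase, in electronic energy, between the separate, relaxed molecules of the two sides.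

That leaves the shifts in the barrier, taken in the same order of levels. For the first single-point level, going from B3LYP-D3(BJ)/def2-SVP to B3LYP/6-31G(d)//B3LYP-D3(BJ)/def2-SVP, in electronic energy in the gas phase, raises the barrier, counted from the separated molecules, by 9.8 kcal/mol. For the other, going from B3LYP-D3(BJ)/def2-SVP to ωB97X-D/6-311+G(d,p)//B3LYP-D3(BJ)/def2-SVP, in electronic energy in the gas phase, raises the barrier, counted from the separated molecules, by 3.8 kcal/mol.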